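`C[C@H:4]1[CH:2]=[C:3](c2ncco2)[CH2:7][S:6]1(=O)=O`

The bonds to break are C4-S6 and C7-S6, in the step `C[C@H:4]1[CH:2]=[C:3](c2ncco2)[CH2:7][S:6]1(=O)=O>>C/[CH:4]=[CH:2]\[C:3](c1ncco1)=[CH2:7].O=[S:6]=O`. As drawn, from left to right, this step is a cheletropic loss of sulfur dioxide from a 3-sulfolene to a diene. The reactant `C[C@H:4]1[CH:2]=[C:3](c2ncco2)[CH2:7][S:6]1(=O)=O` is a five-membered cyclic sulfone. Its ring runs from S6 through C4, C2 and C3 to C7 and back to S6, with a double bond between C2 and C3 and two oxygens on S6. C4 is a stereocentre and carries a methyl group and one hydrogen. C2 carries one hydrogen. C3 carries an oxazole ring, joined through the ring carbon that lies between its nitrogen and its oxygen. C7 is a methylene group. The product side holds two separate molecules: the open-chain diene `[CH2:7]=[C:3](/[CH:2]=[CH:4]\C)c1ncco1` and sulfur dioxide `O=[S:6]=O`, in which S6 is bonded to two oxygens and to no carbon. C4-C2 rises to a double bond, C3-C7 rises to a double bond, and C2-C3 drops to a single bond. The stereocentre at C4 is gone: C4 now has the methyl group, one hydrogen and the double bond to C2. Across C4-C2, the methyl group and C3 stand cis as drawn. C7 is a methylene end of the diene, and C3, bearing the oxazole ring, is one of its inner carbons. Each reaction energy is taken between the separate, relaxed molecules of the two sides; the comparison is of electronic energies in the gas phase; one set of geometries, optimised at B3LYP-D3(BJ)/def2-SVP, serves both levels. From M06-2X/def2-TZVP to ωB97M-V/def2-TZVP this step's reaction energy goes from 20.3 kcal/mol to 20.9 kcal/mol; the shift is +0.6 kcal/mol. Over 493 counted steps of this class, the same change of level shifts the reaction energy by +0.8 kcal/mol in the median, by +0.4 kcal/mol to +1.5 kcal/mol in eight of ten; among those counted, this step lies inside that span. Given a further step of the class, add 0.8 kcal/mol to the value at M06-2X/def2-TZVP, and the result estimates that step's reaction energy at ωB97M-V/def2-TZVP, give or take 0.7 kcal/mol, as far as that span reaches from the median; what the margin covers is the shift's spread among the counted steps, not the error of either level. Applied to this step, the rule turns 20.3 kcal/mol into 21.1 kcal/mol (plus 0.8 kcal/mol); the calculation at ωB97M-V/def2-TZVP has 20.9 kcal/mol; the difference, 0.2 kcal/mol, is inside the margin.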